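`CS[C:5](=[S:4])[O:7][CH2:8]/[CH:1]=[CH:9]/c1ccccc1F`

The bond to make is S4-C9 and the bond to break is O7-C8, in `CS[C:5](=[S:4])[O:7][CH2:8]/[CH:1]=[CH:9]/c1ccccc1F>>CS[C:5]([S:4][C@@H:9](c1ccccc1F)[CH:1]=[CH2:8])=[O:7]`. As drawn, from left to right, this step is a [3,3] rearrangement of an O-allylic thiono compound to the S-allylic thiolo compound, drawn as one step.

Note to self, reading the left side: C5 carries the double-bonded sulfur S4, a methylthio group and O7. O7 is joined to the methylene carbon C8, C8 is joined to C1, and C1 is double-bonded to C9, which holds the fluorophenyl ring. Reading the right side: S4 is bonded to C9, and C9 holds the fluorophenyl ring, C1 and a hydrogen, with a stereocentre drawn there. C1 is double-bonded to C8, a terminal methylene end. C5 is a carbonyl carbon with O7 as its oxygen, and S4 and the methylthio sulfur are its other neighbours. The three carbons C8, C1 and C9 stay a chain on both sides, with the double bond at the opposite end of it. The methylthio group stays on C5. Going by the drawing, C5-O7 rises to a double bond, S4-C5 drops to a single bond, C8-C1 rises to a double bond and C1-C9 drops to a single bond.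

Ground rules for the numbers: what follows is electronic energy at B3LYP-D3(BJ)/def2-SVP in the gas phase, with each barrier counted from the minimum at the reactant end of the path, wherever nothing else is named. For the bonds, the bond orders are of Wiberg's kind, in the IAO basis.

Look at the pair S4-C9 and O7-C8: 3% into the stretch of the path in which the bonds change, the electronic energy at B3LYP-D3(BJ)/def2-SVP in the gas phase stands at 13.6 kcal/mol above the minimum at the reactant end of the path; S4-C9 is 2.88 Å long (bond order 0.04), O7-C8 is 1.56 Å long (0.79).

How high is the top of the path? The calculation gives a barrier of 23.1 kcal/mol at B3LYP-D3(BJ)/def2-SVP in the gas phase, in electronic energy, above the minimum at the reactant end of the path. Beside it stands a barrier of 29.4 kcal/mol at ωB97M-V/def2-TZVP//B3LYP-D3(BJ)/def2-SVP in the gas phase, in electronic energy, above the minimum at the reactant end of the path.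

Where does the transition state lie? The transition state comes at 34% of the stretch of the path in which the bonds change. Judged by how far the bond changes have come at the transition state, 46% on average (under 40% early, over 60% late), the transition state is central; the per cent of the stretch says where it lies on the way, which is another measure. At that saddle point the atoms S4, C5, O7, C8, C1 and C9 make a ring of six atoms, and they lie roughly as in the boat form of cyclohexane, not as in its chair form. The path has a single stage.

Do S4-C9 and O7-C8 change together or one after the other? Along the path S4-C9 lags behind O7-C8. In per cent of the way, O7-C8 is half changed at 25% of the stretch of the path in which the bonds change, and S4-C9 is half changed at 58% of that stretch.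

Back to S4 and C9, and to O7 and C8: 97% into the stretch of the path in which the bonds change, the electronic energy at B3LYP-D3(BJ)/def2-SVP in the gas phase stands at 9.8 kcal/mol above the minimum at the reactant end of the path; S4-C9 is 2.03 Å long (bond order 0.82), O7-C8 is 2.71 Å long (0.01). From the point at 97% of that stretch the energy has 14.5 kcal/mol yet to fall to the minimum at the product end of the path. The step has a reaction energy of -4.7 kcal/mol at B3LYP-D3(BJ)/def2-SVP in the gas phase, in electronic energy, between the minima at the two ends of the path.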